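`C[Si:4](C)(C)[CH2:1][C:9](C1CC1)=[O:8]>>C[Si:4](C)(C)[O:8][C:9](C1CC1)=[CH2:1]`

`C[Si:4](C)(C)[CH2:1][C:9](c1ccccc1)=[O:8]>>C[Si:4](C)(C)[O:8][C:9](c1ccccc1)=[CH2:1]`

As drawn, from left to right, either reaction is a 1,3-shift of a silyl group from carbon to oxygen.

The cyclopropyl member and the phenyl member share one reacting framework. Each starts from a ketone in which the carbonyl carbon C9 is double-bonded to O8 and singly bonded to the methylene carbon C1, and C1 carries a trimethylsilyl group through Si4. The three methyl groups stay on Si4 throughout the drawing. In both reactions the new bond Si4-O8 forms and Si4-C1 breaks. C1-C9 rises to a double bond, and C9-O8 drops to a single bond. The one group that is changed is the substituent on C9. The cyclopropyl member bears a three-membered carbon ring and the phenyl member a six-membered benzene ring, each joined through one ring carbon. C9 is bonded to both O8 and C1, the two atoms at which a bond to Si4 forms or breaks, and C9 itself has no bond to Si4 on either side of the arrow. No bond within either ring forms or breaks. Each product is a silyl enol ether: C9 carries the unchanged ring, the terminal methylene C1 and O8, and O8 carries the trimethylsilyl group.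

The zero of both barriers is the reactant at its lowest located minimum; the numbers compared are electronic energies in the gas phase; which barrier is the lower is said only for gaps over 1.0 kcal/mol; each structure is the one optimised at B3LYP-D3(BJ)/def2-SVP, whatever the level of its energy.

At B3LYP/def2-SVP, the cyclopropyl member has a barrier of 33.8 kcal/mol and the phenyl member one of 32.3 kcal/mol; the gap is 1.5 kcal/mol, and the lower barrier is the phenyl member's.

The barriers at B3LYP-D3(BJ)/def2-SVP are 34.1 kcal/mol for the cyclopropyl member and 33.6 kcal/mol for the phenyl member: the two lie 0.5 kcal/mol apart, too close to call.

Set against B3LYP/def2-SVP, B3LYP-D3(BJ)/def2-SVP moves the cyclopropyl member's barrier by +0.3 kcal/mol and the phenyl member's by +1.3 kcal/mol: the gap (the phenyl member's barrier less the cyclopropyl member's) goes from -1.5 kcal/mol to -0.5 kcal/mol and so moves by 1.0 kcal/mol.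

Among 196 counted pairs that 185 reactions of the class form, a single barrier moves by a median of 0.7 kcal/mol, the gap of a pair by a median of 0.5 kcal/mol, signs left aside; eight of ten gaps stay within 1.2 kcal/mol; the order that is called at B3LYP/def2-SVP, in 139 pairs, stands at B3LYP-D3(BJ)/def2-SVP in 109, is turned round in 2 and is too close to call in 28; this pair is among those counted.

Where a further pair of the class comes in, take the gap at B3LYP/def2-SVP as the estimate of the gap at B3LYP-D3(BJ)/def2-SVP, usually to within 1.2 kcal/mol; the barriers themselves move somewhat further: 0.7 kcal/mol in the median against 0.5 kcal/mol, less than twice as far; these numbers are on the change of level alone, not on how true either level is.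

This pair's own move of the gap, 1.0 kcal/mol, lies within the 1.2 kcal/mol that covers eight cases of ten; the pair's order, called at B3LYP/def2-SVP, comes too close to call at B3LYP-D3(BJ)/def2-SVP.

How often such an estimate holds was counted on some computed cases of the class; for further cases it may hold less often.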